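The bonds to be made and broken come straight off the drawn reaction: `FC(F)(F)[C:4]#[N+:5][S-:7].C/[CH:3]=[N:8]/c1ccc(Cl)cc1>>C[C@H:3]1[S:7][N:5]=[C:4](C(F)(F)F)[N:8]1c1ccc(Cl)cc1`. As drawn, from left to right, this step is a 1,3-dipolar cycloaddition of a nitrile sulfide to an imine.

Two bonds form, C4-N8 and S7-C3, and no bond is drawn as breaking outright. Two multiple bonds give way in their place: C4-N5, a triple bond on the left, drops to a double bond, and N8-C3 drops to a single bond.

The left side holds two molecules. The first is an open chain of three atoms, C4, N5 and S7, with a positive formal charge on N5 and a negative formal charge on S7. S7 is the bare end of that chain, with no substituent of its own, while the other end, C4, carries a trifluoromethyl group. The second molecule is the imine. Its carbon, C3, bears a methyl group and one hydrogen, and its nitrogen, N8, bears a para-chlorophenyl ring; the drawing places the methyl group and that ring trans across N8-C3.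

The right side holds one molecule, a five-membered ring of one sulfur, two nitrogens and two carbons, with no formal charge anywhere on it. The pairing as drawn joins the carbon end of the chain to the imine nitrogen and the sulfur end to the imine carbon. C3 is a stereocentre in the product, and the drawing gives one hand of it.

Both reaction energies are differences between the separate, relaxed molecules of the two sides, product side less reactant side; in this class two molecules become one; the geometries, the harmonic frequencies and the energies all come from one level, B3LYP-D3(BJ)/def2-SVP in the gas phase. The electronic reaction energy of this step, -47.1 kcal/mol, becomes -43.6 kcal/mol with zero-point energy: the correction amounts to +3.5 kcal/mol. Zero-point energy is what vibrations hold even at absolute zero; one molecule made from two has more vibrations than the two had together. Taking every class together, over 22,029 computed steps in which two molecules become one, none larger than 28 non-hydrogen atoms, the corrections centre on a median of +4.5 kcal/mol, with four in five between +3.4 kcal/mol and +5.6 kcal/mol; for a step whose class is not counted, that gives: electronic reaction energy plus 4.5 kcal/mol, margin 1.1 kcal/mol. That margin comes from the classes counted, most of them cycloadditions, and holds less often outside them. The 69 steps counted for this class have their median correction at +3.9 kcal/mol, and four in five of the corrections lie between +3.4 kcal/mol and +4.7 kcal/mol; the step told here stands inside that range. The class's rule gives a further step's reaction energy with zero-point energy as its electronic reaction energy plus 3.9 kcal/mol, give or take 0.8 kcal/mol, that range's farthest reach from its median; it is the correction's spread that the margin measures: how accurate the reaction energy is at this level is another matter. This step by the coarser rule: -42.6 kcal/mol, against -43.6 kcal/mol from the calculation, a gap of 1.0 kcal/mol, inside that rule's margin of 1.1 kcal/mol. With the class's median instead, -47.1 kcal/mol plus 3.9 kcal/mol makes -43.2 kcal/mol, 0.4 kcal/mol away from the computed -43.6 kcal/mol, inside the class's margin of 0.8 kcal/mol; on this step the class's rule is the closer of the two.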